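`[N-:8]=[N+:2]=[O:1].C[Si](C)(C)[C:9]#[CH:3]`

A trimethylsilyl group sits on C9 and a hydrogen on C3 of the alkyne in `[N-:8]=[N+:2]=[O:1].C[Si](C)(C)[C:9]#[CH:3]>>C[Si](C)(C)[c:9]1[n:8][n:2][o:1][cH:3]1`. As drawn, from left to right, this step is a 1,3-dipolar cycloaddition of nitrous oxide to an alkyne. Nitrous oxide is a chain of three atoms, drawn with double bonds from N8 to N2 and from N2 to O1, a formal negative charge on the terminal nitrogen N8, a formal positive charge on the central nitrogen N2 and no formal charge on the terminal oxygen O1. Its partner offers the triple bond C3-C9. Two bonds form: O1-C3 joins the oxygen to the carbon that bears hydrogen, and N8-C9 joins the terminal nitrogen to the carbon that bears silicon. The product is a five-membered ring with no formal charges, in which C3-C9, O1-N2 and N2-N8 are ring bonds. Barriers are told in electronic energy, at B3LYP-D3(BJ)/def2-SVP; every structure stays as optimised in the gas phase; a solvent model changes the energy alone; as its zero a barrier has the separated molecules. For this step a barrier of 21.1 kcal/mol in the gas phase stands beside one of 23.1 kcal/mol in a conductor-like polarizable continuum model of acetonitrile: a change of +2.0 kcal/mol. Across the 119 steps counted in this class, eight of ten shifts lie from +1.4 kcal/mol to +2.3 kcal/mol, around a median of +1.8 kcal/mol; this step is one of the counted; it lies within that span. With a further step of the class in view, add 1.8 kcal/mol to its barrier in the gas phase to estimate the one in the conductor-like model of acetonitrile, the margin being 0.5 kcal/mol, the farthest that the span runs from its median; the margin speaks of the shift alone and leaves open whether the continuum model is right. This step's barrier by the rule is 21.1 kcal/mol plus 1.8 kcal/mol, which is 22.9 kcal/mol, while the conductor-like model of acetonitrile gives 23.1 kcal/mol, a distance of 0.2 kcal/mol, inside the margin; the barrier in the gas phase, left as it is, lies 2.0 kcal/mol from the value computed in the conductor-like model of acetonitrile.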